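How high is the barrier for this step, and how far does the number differ from one level of theory to the next?

Let's start with the drawing: `C/[N:9]=[C:8](\C1OCCO1)[O:5][c:7]1ccccc1>>C[N:9]([C:8](C1OCCO1)=[O:5])[c:7]1ccccc1`. On the left, C8 carries a five-membered ring holding two oxygen atoms, and it has two further neighbours: N9 through a double bond and O5 through a single bond. N9 bears a methyl group. O5 bears the phenyl ring, attached through C7. On the right, that same ring stands on N9, beside the methyl group, and O5 is left on C8 as a carbonyl oxygen. Reading the two sides against each other, C7-N9 forms and C7-O5 breaks in the same step. O5-C8 rises to a double bond, and C8-N9 drops to a single bond. As drawn, from left to right, this step is a Chapman rearrangement.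

The saddle point and the minima on both sides were optimised at B3LYP-D3(BJ)/def2-SVP, and every other level is a single point on those geometries. That leaves three open questions. How high is the saddle point that carries the phenyl ring from O5 to N9? How far does that barrier differ from level to level? And what does each level give for the reaction energy?

One convention comes before any number: what follows is electronic energy at B3LYP-D3(BJ)/def2-SVP in the gas phase wherever nothing else is named, with each barrier counted from the reactant at its lowest located minimum. The calculation starts from a barrier of 40.9 kcal/mol in electronic energy above the reactant at its lowest located minimum at B3LYP-D3(BJ)/def2-SVP in the gas phase. Changing the basis set alone gives a barrier of 40.6 kcal/mol in electronic energy above the reactant at its lowest located minimum at B3LYP-D3(BJ)/def2-TZVP//B3LYP-D3(BJ)/def2-SVP in the gas phase. A second functional on the first basis set gives a barrier of 40.0 kcal/mol in electronic energy above the reactant at its lowest located minimum at PBE0-D3(BJ)/def2-SVP//B3LYP-D3(BJ)/def2-SVP in the gas phase. A third functional, taken on each basis set in turn, gives a barrier of 42.5 kcal/mol in electronic energy above the reactant at its lowest located minimum at ωB97X-D/def2-SVP//B3LYP-D3(BJ)/def2-SVP in the gas phase. Its partner on the second basis set gives a barrier of 42.3 kcal/mol in electronic energy above the reactant at its lowest located minimum at ωB97X-D/def2-TZVP//B3LYP-D3(BJ)/def2-SVP in the gas phase. The fourth functional, on the second basis set, gives a barrier of 42.0 kcal/mol in electronic energy above the reactant at its lowest located minimum at ωB97M-V/def2-TZVP//B3LYP-D3(BJ)/def2-SVP in the gas phase.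

Now the two ends of the step, in the same sequence of levels. The starting entry is a reaction energy in electronic energy between the separate, relaxed molecules of the two sides at B3LYP-D3(BJ)/def2-SVP in the gas phase that comes to -23.7 kcal/mol. The second basis set brings a reaction energy in electronic energy between the separate, relaxed molecules of the two sides at B3LYP-D3(BJ)/def2-TZVP//B3LYP-D3(BJ)/def2-SVP in the gas phase that comes to -21.7 kcal/mol, and the second functional brings a reaction energy in electronic energy between the separate, relaxed molecules of the two sides at PBE0-D3(BJ)/def2-SVP//B3LYP-D3(BJ)/def2-SVP in the gas phase that comes to -24.9 kcal/mol. Then come a reaction energy in electronic energy between the separate, relaxed molecules of the two sides at ωB97X-D/def2-SVP//B3LYP-D3(BJ)/def2-SVP in the gas phase that comes to -24.8 kcal/mol and a reaction energy in electronic energy between the separate, relaxed molecules of the two sides at ωB97X-D/def2-TZVP//B3LYP-D3(BJ)/def2-SVP in the gas phase that comes to -22.4 kcal/mol. The final level in the row brings a reaction energy in electronic energy between the separate, relaxed molecules of the two sides at ωB97M-V/def2-TZVP//B3LYP-D3(BJ)/def2-SVP in the gas phase that comes to -21.5 kcal/mol.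

Back to the barrier, this time with each level set against the level of the geometry. Taking the basis set again, in electronic energy in the gas phase, the change from B3LYP-D3(BJ)/def2-SVP to B3LYP-D3(BJ)/def2-TZVP//B3LYP-D3(BJ)/def2-SVP moves the barrier, counted from the reactant at its lowest located minimum, by 0.3 kcal/mol, which counts as about the same. For the second functional, in electronic energy in the gas phase, the change from B3LYP-D3(BJ)/def2-SVP to PBE0-D3(BJ)/def2-SVP//B3LYP-D3(BJ)/def2-SVP moves the barrier, counted from the reactant at its lowest located minimum, by 0.9 kcal/mol, which counts as about the same. For the third functional on the first basis set, in electronic energy in the gas phase, the change from B3LYP-D3(BJ)/def2-SVP to ωB97X-D/def2-SVP//B3LYP-D3(BJ)/def2-SVP raises the barrier, counted from the reactant at its lowest located minimum, by 1.5 kcal/mol. On its second basis set, in electronic energy in the gas phase, the change from B3LYP-D3(BJ)/def2-SVP to ωB97X-D/def2-TZVP//B3LYP-D3(BJ)/def2-SVP raises the barrier, counted from the reactant at its lowest located minimum, by 1.4 kcal/mol. And for the fourth functional, in electronic energy in the gas phase, the change from B3LYP-D3(BJ)/def2-SVP to ωB97M-V/def2-TZVP//B3LYP-D3(BJ)/def2-SVP raises the barrier, counted from the reactant at its lowest located minimum, by 1.1 kcal/mol.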